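Start with what sits where in `CC(=O)[CH:6]=[N+:8]=[N-:3]` and `CC(C)C[C:2]#[CH:7]`. On the diazo side, C6 carries one hydrogen and the acetyl group, N8 is the central nitrogen with the formal plus charge, and N3 is the terminal nitrogen with the formal minus charge and no substituent. On the alkyne side, C7 is the terminal carbon and carries a hydrogen, while C2 carries the isobutyl chain, with one methylene between C2 and the branching carbon. The diazo unit has two ends, C6 and N3, and the alkyne has two carbons, so two pairings exist.

Pairing one, as drawn: `CC(=O)[CH:6]=[N+:8]=[N-:3].CC(C)C[C:2]#[CH:7]>>CC(=O)[C@@H:6]1[N:8]=[N:3][C:2](CC(C)C)=[CH:7]1`. Here C6-C7 forms and N3-C2 forms. The substituted carbon ends up bonded to nitrogen, and I call this the substituted carbon at nitrogen path.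

Pairing two, as drawn: `CC(=O)[CH:6]=[N+:8]=[N-:3].CC(C)C[C:2]#[CH:7]>>CC(=O)[C@@H:6]1[N:8]=[N:3][CH:7]=[C:2]1CC(C)C`. Here C6-C2 forms and N3-C7 forms. The substituted carbon ends up bonded to C6, and I call this the substituted carbon at carbon path.

Either way two bonds form and a five-membered ring closes, C2-C7 drops from a triple to a double bond, and C6-N8 drops to a single bond. The drawn products differ in where the isobutyl chain stands on the ring: next to C6 or next to N3.

The forecaster reasoned that the acetyl group would make C6 the tighter of the two ends. The forecaster judged that the electronic preference would be mild and would not override the picture from the groups. The forecaster reasoned that the chain on C2 beside C6 would come near the acetyl group and cost energy at the transition state. The forecaster argued that C2 beside N3 would send the chain toward the open nitrogen end. The forecaster expected that the substituted carbon at nitrogen path would have the lower barrier.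

The level is ωB97M-V/def2-TZVP//B3LYP-D3(BJ)/def2-SVP in the gas phase, the energies are given in electronic energy and a barrier is counted from the separated molecules, unless something else is named. On the barriers of the two paths, the blind forecast that the substituted carbon at nitrogen path would have the lower barrier does not hold: the barrier in electronic energy above the separated molecules at ωB97M-V/def2-TZVP//B3LYP-D3(BJ)/def2-SVP in the gas phase on the substituted carbon at carbon path, 18.7 kcal/mol, and that on the substituted carbon at nitrogen path, 18.5 kcal/mol, are about the same. The gap itself: the barrier in electronic energy above the separated molecules at ωB97M-V/def2-TZVP//B3LYP-D3(BJ)/def2-SVP in the gas phase of the substituted carbon at nitrogen path and that of the substituted carbon at carbon path lie 0.2 kcal/mol apart, which counts as about the same. The substituted carbon at nitrogen path and the substituted carbon at carbon path lie too close to name a winner.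

Now the saddle points themselves. At each one the reacting atoms form a ring of five atoms, and the acetyl group is s-trans: its oxygen lies on the side of its bond to C6 away from the double bond C6-N8.

How far have the bonds got at these points? By bond order is meant the Wiberg bond order in the IAO basis, at B3LYP-D3(BJ)/def2-SVP. The transition state is early in both paths.

Take the pair C6-C2 and N3-C7: C6-C2 stands at 29% of its change in bond order at the transition state of the substituted carbon at carbon path, and N3-C7 stands at 29% of its change in bond order. C6-C2 and N3-C7 are about equally far along at the transition state of the substituted carbon at carbon path.

Now the pair C6-C7 and N3-C2: C6-C7 stands at 31% of its change in bond order at the transition state of the substituted carbon at nitrogen path, and N3-C2 stands at 25% of its change in bond order.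

One number per pair comes from the mean: the mean share of their change in bond order that the two forming bonds have made at the transition state of the substituted carbon at carbon path, 29%, and that at the transition state of the substituted carbon at nitrogen path, 28%, are about the same. Then the synchronicity of each path: the synchronicity at the transition state of the substituted carbon at nitrogen path, 0.89, is smaller than that at the transition state of the substituted carbon at carbon path, 1.00.

At the end of each path stands a ring product, `CC(=O)[C@H]1C=C(CC(C)C)N=N1` or `CC(=O)[C@@H]1N=NC=C1CC(C)C`, with the same groups on the same kind of ring and the chain in a different position. For these two products, the reaction energy in electronic energy between the separate, relaxed molecules of the two sides at ωB97M-V/def2-TZVP//B3LYP-D3(BJ)/def2-SVP in the gas phase on the substituted carbon at carbon path, -49.6 kcal/mol, and that on the substituted carbon at nitrogen path, -49.4 kcal/mol, are about the same.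

One check remains, the barriers at the level of the geometries: the barrier in electronic energy above the separated molecules at B3LYP-D3(BJ)/def2-SVP in the gas phase on the substituted carbon at carbon path, 14.1 kcal/mol, and that on the substituted carbon at nitrogen path, 15.0 kcal/mol, are about the same.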